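How high is the barrier of the step `[CH:6]#[N+:4][CH2-:3].CN(C)/[CH:7]=[CH:8]/C#N>>CN(C)[C@H:7]1[CH:6]=[N:4][CH2:3][C@@H:8]1C#N`, and what is to be allowed for on a next step of its class?

In `CN(C)/[CH:7]=[CH:8]/C#N` the reacting atoms are the two alkene carbons: C7 carries the dimethylamino group and C8 the cyano group, each with one hydrogen, and the two groups stand on opposite sides of the double bond as drawn. In `[CH:6]#[N+:4][CH2-:3]` the reacting ends are C6 and C3, on either side of N4: C6 carries one hydrogen and is joined to N4 by a triple bond, while C3 is a methylene end with the formal negative charge, and N4 bears the formal positive charge. As drawn, from left to right, this step is a 1,3-dipolar cycloaddition of a nitrile ylide to an alkene.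

The two ends of the unit C6, N4, C3 meet the two carbons of the alkene. C6-C7 forms, joining the hydrogen-bearing end of the ylide to the carbon with the dimethylamino group. C3-C8 forms, joining the methylene end to the carbon with the cyano group. C7-C8 drops to a single bond. No bond breaks in this step, and every atom of both molecules ends up in the one product. What is new in that product is a five-membered ring of C3, N4, C6, C7 and C8, with a carbon-nitrogen double bond between C6 and N4 and stereocentres at C7 and C8; it carries no formal charges.

Electronic energies in the gas phase, barriers from the separated molecules; both levels on geometries from B3LYP-D3(BJ)/def2-SVP. At B3LYP-D3(BJ)/def2-SVP this step's barrier is 6.1 kcal/mol, at B3LYP-D3(BJ)/def2-TZVP 7.5 kcal/mol: a move by +1.4 kcal/mol. Its class, 104 steps computed alike, has a median of +1.8 kcal/mol for that change, with eight of ten from +1.4 kcal/mol to +2.2 kcal/mol: this step lies at the lower edge of that span. Add the class's median to a barrier at B3LYP-D3(BJ)/def2-SVP: in eight of ten or more of these steps the sum lay within 0.4 kcal/mol of the barrier at B3LYP-D3(BJ)/def2-TZVP; on a next step of the class allow for as much. For this step the sum is 7.9 kcal/mol and the barrier at B3LYP-D3(BJ)/def2-TZVP 7.5 kcal/mol: 0.4 kcal/mol apart, within the allowance; taken as it is, the barrier at B3LYP-D3(BJ)/def2-SVP misses that at B3LYP-D3(BJ)/def2-TZVP by 1.4 kcal/mol; this step is itself among the 104 steps counted.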